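Start with what sits on the reacting atoms in `C[N+:8](=[CH2:3])[N-:2]C(=O)C(F)(F)F.CC(=O)N[CH:4]=[CH2:1]>>CC(=O)N[C@@H:4]1[CH2:3][N:8](C)[N:2](C(=O)C(F)(F)F)[CH2:1]1`. N2 carries a trifluoroacetyl group and the formal negative charge. Its neighbour N8 carries a methyl group and the formal positive charge, and C3 is a methylene end double-bonded to N8. On the alkene, C4 bears the acetamido group through that group's nitrogen, and C1 is a methylene end. What has to happen? C3-C4 forms and N2-C1 forms. C3-N8 drops to a single bond, and C4-C1 drops to a single bond. The product as drawn holds a five-membered ring.

As drawn, from left to right, this step is a 1,3-dipolar cycloaddition of an azomethine imine to an alkene.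

How high should the barrier be? The forecaster reasoned that the trifluoroacetyl group would pull density out of the dipole and that the acetamido group would make the alkene nucleophilic at C1. It expected a good electronic match and little distortion, and it reasoned that both would keep the barrier down. What of the reaction energy? The forecaster reasoned that trading two pi bonds for two new single bonds would release energy. It expected the lost conjugation on both partners and the new ring to offset part of that gain.

Now you can test all this. Here the level is ωB97M-V/def2-TZVP//B3LYP-D3(BJ)/def2-SVP in the gas phase, energies are told in electronic energy and a barrier is measured from the separated molecules, save where something else is named. For this saddle point the calculation gives a 12.9 kcal/mol barrier at ωB97M-V/def2-TZVP//B3LYP-D3(BJ)/def2-SVP in the gas phase, in electronic energy, above the separated molecules. The blind forecast of 14.0 kcal/mol for the barrier in electronic energy above the separated molecules at ωB97M-V/def2-TZVP//B3LYP-D3(BJ)/def2-SVP in the gas phase was 1.1 kcal/mol too high, which counts as a hit.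

But is that the only number you could quote? Go one kind of energy further and you reach a 14.3 kcal/mol barrier at ωB97M-V/def2-TZVP//B3LYP-D3(BJ)/def2-SVP in the gas phase, in electronic energy with zero-point energy, above the separated molecules. Next in line stands a 13.7 kcal/mol barrier at ωB97M-V/def2-TZVP//B3LYP-D3(BJ)/def2-SVP in the gas phase, in enthalpy, above the separated molecules. Free energy comes after that, and there you get a 28.5 kcal/mol barrier at ωB97M-V/def2-TZVP//B3LYP-D3(BJ)/def2-SVP in the gas phase, in free energy (harmonic, 1 atm), above the separated molecules. The other standard state gives a 26.6 kcal/mol barrier at ωB97M-V/def2-TZVP//B3LYP-D3(BJ)/def2-SVP in the gas phase, in free energy (harmonic, 1 M), above the separated molecules.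

What is the treatment of low modes after Grimme? Each vibration's entropy is placed between that of a harmonic oscillator and that of a free rotor, the softer the vibration the closer to the rotor, while zero-point energy and enthalpy stay harmonic. With it you find a 28.9 kcal/mol barrier at ωB97M-V/def2-TZVP//B3LYP-D3(BJ)/def2-SVP in the gas phase, in free energy (low modes after Grimme, 1 atm), above the separated molecules. The other standard state then gives a 27.0 kcal/mol barrier at ωB97M-V/def2-TZVP//B3LYP-D3(BJ)/def2-SVP in the gas phase, in free energy (low modes after Grimme, 1 M), above the separated molecules.

Now keep the geometries and change the method. One set of structures, the saddle point and the minima on both sides as optimised at B3LYP-D3(BJ)/def2-SVP, gives a barrier in electronic energy above the separated molecules in the gas phase of 7.1 kcal/mol at B3LYP-D3(BJ)/def2-SVP, 13.4 kcal/mol at M06-2X/def2-TZVP, 11.9 kcal/mol at ωB97X-D/6-311+G(d,p), 14.1 kcal/mol at ωB97X-D/def2-TZVP and 12.9 kcal/mol at ωB97M-V/def2-TZVP. Take each against the method behind the geometries, and in electronic energy in the gas phase, the change from B3LYP-D3(BJ)/def2-SVP to M06-2X/def2-TZVP//B3LYP-D3(BJ)/def2-SVP raises the barrier, counted from the separated molecules, by 6.3 kcal/mol. Next, in electronic energy in the gas phase, the change from B3LYP-D3(BJ)/def2-SVP to ωB97X-D/6-311+G(d,p)//B3LYP-D3(BJ)/def2-SVP raises the barrier, counted from the separated molecules, by 4.8 kcal/mol. Finally, in electronic energy in the gas phase, the change from B3LYP-D3(BJ)/def2-SVP to ωB97X-D/def2-TZVP//B3LYP-D3(BJ)/def2-SVP raises the barrier, counted from the separated molecules, by 7.0 kcal/mol.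

Where does the step lead? The step has a -30.5 kcal/mol reaction energy at ωB97M-V/def2-TZVP//B3LYP-D3(BJ)/def2-SVP in the gas phase, in electronic energy, between the minima at the two ends of the path. The same step has a -25.3 kcal/mol reaction energy at B3LYP-D3(BJ)/def2-SVP in the gas phase, in electronic energy, between the minima at the two ends of the path. It also has a -42.7 kcal/mol reaction energy at ωB97M-V/def2-TZVP//B3LYP-D3(BJ)/def2-SVP in the gas phase, in electronic energy, between the separate, relaxed molecules of the two sides. The blind forecast of -38.0 kcal/mol for the reaction energy in electronic energy between the separate, relaxed molecules of the two sides at ωB97M-V/def2-TZVP//B3LYP-D3(BJ)/def2-SVP in the gas phase was 4.7 kcal/mol too high.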